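Start with what the forecaster had on the desk. It could see the two structures, the bonds that change, the level, the medium and the question asked. What it could not see was any number from the calculation, so you and it begin from the same drawing: `C[C@@H:1]1[C:3](=O)[CH:4]=[C:2]1C1CCC1>>C/[CH:1]=[C:2](/C1CCC1)[CH:4]=[C:3]=O`.

Read it with me. On the left you have a four-membered ring of C1, C3, C4 and C2. C1 carries a methyl group and one hydrogen, C3 is the carbonyl carbon, C4 carries one hydrogen, and C2 carries a cyclobutyl group. C4 and C2 share the double bond of the ring. On the right the ring is gone, and you find an open chain with a ketene end.

The step drawn here, read from left to right, is an electrocyclic ring opening of a cyclobutenone to a vinylketene.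

Which bond has to go? C3-C1 breaks, and that opens the ring. What happens to the others? C4-C2 drops to a single bond, while C3-C4 rises to a double bond and C2-C1 rises to a double bond. The oxygen stays on C3 throughout, so C3 ends as the middle carbon of the ketene unit. C1, a stereocentre on the left, is a carbon of a double bond on the right.

Now put yourself where the forecaster stood. What would set the barrier? The forecaster reasoned that the methyl on C1 should act as a weak donor. It reasoned that this group would help the carbon whose sigma bond breaks as partial positive character develops there. The barrier should then lie somewhat below that of the unsubstituted ring. And the saddle point? The forecaster pictured C3-C1 stretched from its ring value by a set amount. It expected the pi system to be partly redistributed at that moment. It concluded that the transition state would be central, and it expected the length of C3-C1 to come from that same stretch. It judged that these lines should yield one figure for the barrier and one for the breaking bond.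

Now the calculation, one item at a time. What kind of path connects the two ends? The path has a single stage. The saddle point on it carries a single imaginary frequency of 563i cm-1. Take the bond that breaks. The optimised structures have C3-C1 measuring 1.57 Å at the reactant end of the path and C3-C1 measuring 2.12 Å at the transition state. The forecast of 2.05 Å for C3-C1 came out 0.07 Å too short, which counts as a hit.

Next come the bonds as a whole. The bond orders are of Wiberg's kind, in the IAO basis and the charges are IAO charges, at B3LYP-D3(BJ)/def2-SVP. How far have they come at the saddle point? The breaking bond stands at a C3-C1 bond order of 0.41 at the transition state, and C3-C1 has made 58% of its change in bond order. The saddle point also has a C3-C4 bond order of 1.36, a C2-C1 bond order of 1.32 and a C4-C2 bond order of 1.35. The blind forecast that the transition state would be central holds: this is a central transition state.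

Now for the energy, which you have been waiting for. The level is ωB97M-V/def2-TZVP//B3LYP-D3(BJ)/def2-SVP in the gas phase and the energies are given in electronic energy, unless something else is named; a barrier is counted from the minimum at the reactant end of the path. What does the whole step cost from end to end? The calculation places it at a reaction energy of 1.5 kcal/mol in electronic energy between the minima at the two ends of the path at ωB97M-V/def2-TZVP//B3LYP-D3(BJ)/def2-SVP in the gas phase.

And the climb? Begin with the method that made the geometries, where you get a barrier of 29.5 kcal/mol in electronic energy above the minimum at the reactant end of the path at B3LYP-D3(BJ)/def2-SVP in the gas phase. What does a continuum medium do to that figure? Going from the gas phase to a conductor-like polarizable continuum model of acetonitrile at B3LYP-D3(BJ)/def2-SVP, in electronic energy, raises the barrier, counted from the reactant at its lowest located minimum, by 1.9 kcal/mol. Going from the gas phase to the SMD (solvation model based on density) continuum model of acetonitrile at B3LYP-D3(BJ)/def2-SVP, in electronic energy, raises the barrier, counted from the reactant at its lowest located minimum, by 2.1 kcal/mol. Going from the gas phase to the SMD (solvation model based on density) continuum model of toluene at B3LYP-D3(BJ)/def2-SVP, in electronic energy, raises the barrier, counted from the reactant at its lowest located minimum, by 1.4 kcal/mol.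

Back to the gas phase, and keep the geometries while you change the functional. One choice brings a barrier of 31.8 kcal/mol in electronic energy above the minimum at the reactant end of the path at M06-2X/def2-TZVP//B3LYP-D3(BJ)/def2-SVP in the gas phase. Another brings a barrier of 31.0 kcal/mol in electronic energy above the minimum at the reactant end of the path at PBE0-D3(BJ)/def2-TZVP//B3LYP-D3(BJ)/def2-SVP in the gas phase. Then comes a barrier of 33.5 kcal/mol in electronic energy above the minimum at the reactant end of the path at ωB97X-D/def2-TZVP//B3LYP-D3(BJ)/def2-SVP in the gas phase. So where does the reference sit? The calculation arrives at a barrier of 32.5 kcal/mol in electronic energy above the minimum at the reactant end of the path at ωB97M-V/def2-TZVP//B3LYP-D3(BJ)/def2-SVP in the gas phase. The blind forecast of 29.0 kcal/mol for the barrier in electronic energy above the minimum at the reactant end of the path at ωB97M-V/def2-TZVP//B3LYP-D3(BJ)/def2-SVP in the gas phase came out 3.5 kcal/mol too low.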